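I start with the drawing. `COC(=O)C[c:10]1[n:9][n:4][cH:3][n:8][n:6]1.CO[C:2]#[CH:1]>>COC(=O)C[C@@:10]12[N:9]=[N:4][C@@H:3]([N:8]=[N:6]1)[CH:1]=[C:2]2OC`

C10 carries a methylene that leads to the ester group. C3 carries only a hydrogen. The ring of the left partner has six members, and four of them are nitrogen. C3 sits between N4 and N8. C10 sits between N6 and N9. On the other partner, C2 carries the methoxy group and C1 carries a hydrogen. C2-C1 is drawn triple on the left and double on the right. Two bonds must form: C10-C2 and C3-C1. N9-N4 and N6-N8 are drawn double on the right.

The step drawn here, read from left to right, is a Diels-Alder reaction of an azine with an alkyne.

What should these structures do? The forecaster reasoned that the four nitrogens would pull density from the two ring carbons. The forecaster reasoned that the alkyne would donate into the ring. The forecaster thought that the methoxy oxygen would make C1 the nucleophilic end of the alkyne. The forecaster thought that C3 would be the more electrophilic ring carbon. The forecaster concluded that C3-C1 would form ahead of C10-C2. Both bonds should form through one saddle point with no zwitterionic minimum, in one stage. The forecaster reasoned that the methoxy group and the small ring substituent would keep the barrier moderate. The forecaster judged that the transition state would be central, neither reactant-like nor product-like.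

I move on to the calculation. The level is B3LYP-D3(BJ)/def2-SVP in the gas phase, the energies are given in electronic energy and a barrier is counted from the complex of the two partners, unless something else is named. Bond orders are Wiberg bond orders in the IAO basis and charges are IAO charges.

The atoms to watch are C3, C1, C10 and C2. 35% into the stretch of the path in which the bonds change, the electronic energy at B3LYP-D3(BJ)/def2-SVP in the gas phase stands at 18.7 kcal/mol above the complex of the two partners; C10-C2 is 2.58 Å long (bond order 0.16), C3-C1 is 1.97 Å long (0.45).

Where does the transition state lie? The transition state lies at 35% of the stretch of the path in which the bonds change.

How far have the bond changes come there? The blind forecast that the transition state would be central does not hold: judged by how far the bond changes have come at the transition state, 29% on average (under 40% early, over 60% late), the transition state is early; the per cent of the stretch says where it lies on the way, which is another measure.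

Do the two new bonds change together or one after the other? The blind forecast that C3-C1 would change before C10-C2 along the path holds: along the path C3-C1 changes before C10-C2. C3-C1 reaches half of its change at 39% of the stretch of the path in which the bonds change, and C10-C2 reaches half of its change at 68% of that stretch.

Now the shape of the path. The blind forecast that the path would run in one stage holds: the path runs in one stage.

I take the height of the climb next. The calculation gives a 23.2 kcal/mol barrier at ωB97M-V/def2-TZVP//B3LYP-D3(BJ)/def2-SVP in the gas phase, in electronic energy, above the complex of the two partners. The path's own figure is an 18.7 kcal/mol barrier at B3LYP-D3(BJ)/def2-SVP in the gas phase, in electronic energy, above the complex of the two partners. The blind forecast of 13.0 kcal/mol for the barrier in electronic energy above the complex of the two partners at B3LYP-D3(BJ)/def2-SVP in the gas phase lies 5.7 kcal/mol under the calculated value.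

I check C10-C2 and C3-C1 once more. 75% into the stretch of the path in which the bonds change, the electronic energy at B3LYP-D3(BJ)/def2-SVP in the gas phase stands at 6.5 kcal/mol below the complex of the two partners; C10-C2 is 2.03 Å long (bond order 0.61), C3-C1 is 1.56 Å long (0.94). The point at 75% of that stretch is not the path's end: its energy stands 33.0 kcal/mol above the minimum at the product end of the path. The step has a -39.5 kcal/mol reaction energy at B3LYP-D3(BJ)/def2-SVP in the gas phase, in electronic energy, between the minima at the two ends of the path.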